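`[H]/N=[CH:5]/[C:9](=C)/[C:3](O)=[N:2]/C`

Two bonds carry this step: C5-N2 forms and C9-C5 breaks. In the reactant `[H]/N=[CH:5]/[C:9](=C)/[C:3](O)=[N:2]/C` the imine carbon C5 is bonded to C9, C9 is bonded to C3, and C3 holds a double bond to N2. In the product `[H]/N=[CH:5]/[N:2](C)[C:3](O)=[C:9]=C` the same imine carbon is bonded to N2. The group around C5 has moved from one end of the C9, C3, N2 chain to the other end.

What happens to the chain it moves across? In the drawn structures C3-N2 drops to a single bond, and C3-C9 rises to a double bond. C9 keeps its double bond to the terminal methylene carbon, so the product carries two cumulated double bonds at C9.

What shape does the saddle point take? The reacting atoms C5, C9, C3 and N2 form a ring of four atoms there.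

How high is the climb through that ring, and how does the number move when the level of theory is changed? An energy needs a convention, and what follows is electronic energy at B3LYP-D3(BJ)/def2-SVP in the gas phase wherever nothing else is named, with each barrier counted from the minimum at the reactant end of the path.

At the level of the geometries the calculation gives a barrier in electronic energy above the minimum at the reactant end of the path at B3LYP-D3(BJ)/def2-SVP in the gas phase that comes to 63.3 kcal/mol. For the product end it gives a reaction energy of 21.2 kcal/mol in electronic energy between the minima at the two ends of the path at B3LYP-D3(BJ)/def2-SVP in the gas phase.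

What is left when the dispersion term is taken away? The calculation then gives a barrier in electronic energy above the minimum at the reactant end of the path at B3LYP/def2-SVP//B3LYP-D3(BJ)/def2-SVP in the gas phase that comes to 63.4 kcal/mol. As for the term itself, at B3LYP-D3(BJ)/def2-SVP, in electronic energy, the D3(BJ) dispersion term moves the barrier, counted from the minimum at the reactant end of the path, by 0.1 kcal/mol, which counts as about the same. The product end comes with a reaction energy of 21.2 kcal/mol in electronic energy between the minima at the two ends of the path at B3LYP/def2-SVP//B3LYP-D3(BJ)/def2-SVP in the gas phase.

What does the third level give? The calculation yields a barrier in electronic energy above the minimum at the reactant end of the path at M06-2X/def2-TZVP//B3LYP-D3(BJ)/def2-SVP in the gas phase that comes to 64.3 kcal/mol, and for the product end a reaction energy of 20.0 kcal/mol in electronic energy between the minima at the two ends of the path at M06-2X/def2-TZVP//B3LYP-D3(BJ)/def2-SVP in the gas phase. As for the shift in the barrier, set against B3LYP-D3(BJ)/def2-SVP, M06-2X/def2-TZVP//B3LYP-D3(BJ)/def2-SVP moves the barrier, counted from the minimum at the reactant end of the path, by 0.9 kcal/mol, which counts as about the same, both in electronic energy in the gas phase.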